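`COC(=O)[C:6]1=[CH:4][CH:1]=[CH:9]C1.FC(F)[CH:7]=[O:5]`

Let us begin with the two bonds we have to make, C9-C7 and C6-O5, in this step: `COC(=O)[C:6]1=[CH:4][CH:1]=[CH:9]C1.FC(F)[CH:7]=[O:5]>>COC(=O)[C@@:6]12C[C@@H:9]([CH:1]=[CH:4]1)[C@H:7](C(F)F)[O:5]2`. The drawing shows no bond breaking outright. C7-O5 drops to a single bond, and so do C4-C6 and C9-C1, while C1-C4 rises to a double bond. The step drawn here, read from left to right, is a hetero-Diels-Alder reaction of a diene with a heterodienophile.

Now we look at the partners as drawn. C6, C4, C1 and C9 sit in a five-membered ring closed by a methylene carbon, and C6 carries the ester group. C7 carries the difluoromethyl group. With C9-C7 and C6-O5 in place, the methylene carbon links C9 and C6 as a bridge.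

We locate the saddle point and the minima on both sides at B3LYP-D3(BJ)/def2-SVP, in the gas phase. At the saddle point the reacting atoms form a ring of six atoms; its shape is exo, with the difluoromethyl group as the reference group, and the carbonyl group on C6 is s-trans. Every other level we use is a single point on these structures. How high is the barrier at each level? What is the reaction energy? How far does each number differ from level to level?

We need a convention here: unless something else is named, an energy here is an electronic energy at B3LYP-D3(BJ)/def2-SVP in the gas phase and a barrier is counted from the separated molecules. For the geometry's own level, the calculation gives a barrier of 13.6 kcal/mol at B3LYP-D3(BJ)/def2-SVP in the gas phase, in electronic energy, above the separated molecules. Another basis set on the same structures brings a barrier of 12.9 kcal/mol at B3LYP-D3(BJ)/6-31G(d)//B3LYP-D3(BJ)/def2-SVP in the gas phase, in electronic energy, above the separated molecules. A different level again, ωB97X-D/6-311+G(d,p), has a barrier of 18.4 kcal/mol at ωB97X-D/6-311+G(d,p)//B3LYP-D3(BJ)/def2-SVP in the gas phase, in electronic energy, above the separated molecules.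

Now the two ends of the step. The geometry's own level has a reaction energy of -10.5 kcal/mol at B3LYP-D3(BJ)/def2-SVP in the gas phase, in electronic energy, between the separate, relaxed molecules of the two sides. The second basis set brings a reaction energy of -10.7 kcal/mol at B3LYP-D3(BJ)/6-31G(d)//B3LYP-D3(BJ)/def2-SVP in the gas phase, in electronic energy, between the separate, relaxed molecules of the two sides. The remaining level has a reaction energy of -10.6 kcal/mol at ωB97X-D/6-311+G(d,p)//B3LYP-D3(BJ)/def2-SVP in the gas phase, in electronic energy, between the separate, relaxed molecules of the two sides.

We return to the barrier and set each single point against the geometry's own level, in the same order. In electronic energy in the gas phase, the change from B3LYP-D3(BJ)/def2-SVP to B3LYP-D3(BJ)/6-31G(d)//B3LYP-D3(BJ)/def2-SVP moves the barrier, counted from the separated molecules, by 0.7 kcal/mol: the two values count as about the same. We take the remaining level in the same way. In electronic energy in the gas phase, the change from B3LYP-D3(BJ)/def2-SVP to ωB97X-D/6-311+G(d,p)//B3LYP-D3(BJ)/def2-SVP raises the barrier, counted from the separated molecules, by 4.8 kcal/mol.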